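Which bonds change in the step `C[N+:2]([C-:7](C1CCC1)[CH:4]=[CH2:1])=[CH2:8]>>C[N:2]1[C:7](C2CCC2)=[CH:4][CH2:1][CH2:8]1`, between which atoms, and how high is its barrier? In the reactant `[CH2:1]=[CH:4][C-:7](C1CCC1)[N+:2](=[CH2:8])C`, C7 carries the formal negative charge and three groups: the nitrogen N2, a cyclobutyl ring and a vinyl group made of C4 and C1. N2 carries the formal positive charge, a methyl group and a double bond to the methylene carbon C8. As drawn, from left to right, this step is a 1,5-electrocyclisation of a C-vinyl azomethine ylide. Read along the bonds, the reacting atoms make an open chain of five: C8, N2, C7, C4, C1. Both ends of this chain are methylene carbons with two hydrogens each, C4 has one hydrogen, and C7 has none. The cyclobutyl ring stands on C7, the middle atom of the chain, and the methyl group on N2; neither end bears a substituent. Four bonds change, and none of them lies in the cyclobutyl ring or is a bond to the methyl group. The new bond is C8-C1, which joins the two ends of the chain; nothing breaks as drawn. C7-C4 rises to a double bond. N2-C8 drops to a single bond, and C4-C1 drops to a single bond. The formal charges on N2 and C7 are gone, and the product `C[N:2]1[CH2:8][CH2:1][CH:4]=[C:7]1C1CCC1` is neutral as drawn. It holds a new five-membered ring of one nitrogen and four carbons, with the methyl group on the nitrogen. The ring's one double bond joins C7, which keeps the cyclobutyl group, to C4, which keeps its hydrogen, while C1 and C8 are now ring methylene carbons. Barriers from the reactant at its lowest located minimum, in electronic energy, in the gas phase, on geometries optimised at B3LYP-D3(BJ)/def2-SVP. From B3LYP/def2-SVP to B3LYP-D3(BJ)/def2-SVP this step's barrier goes from 9.3 kcal/mol to 9.6 kcal/mol: by +0.3 kcal/mol. That move has a median of -0.5 kcal/mol in its class (93 steps computed alike) and runs from -1.0 kcal/mol to +0.1 kcal/mol in eight of ten: this step lies over the upper end of that span. Between B3LYP/def2-SVP and B3LYP-D3(BJ)/def2-SVP the class's median move is small, -0.5 kcal/mol: on a next step of this class computed alike it is the allowance that counts: 0.6 kcal/mol around the barrier at B3LYP/def2-SVP with the median added, as in eight of ten or more of these steps. On this step itself 9.3 kcal/mol with the median added gives 8.8 kcal/mol, 0.8 kcal/mol from the 9.6 kcal/mol at B3LYP-D3(BJ)/def2-SVP: outside that allowance; with nothing added the two barriers lie 0.3 kcal/mol apart; this step is itself among the 93 steps counted.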